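`CC(C)Cc1cccc[c:1]1[C:9](=O)[N:2]=[N+:3]=[N-:8]`

Start with the acyl azide as drawn. A benzene ring carries two substituents on neighbouring carbons. One of them is an isobutyl group, joined to the ring through its methylene end, and the ring carbon next to it is C1. C1 bears the carbonyl carbon C9. C9 holds a double-bonded oxygen and a single bond to N2. N2 opens the azide chain N2, N3, N8, drawn with a positive formal charge on N3 and a negative one on N8. The whole change reads `CC(C)Cc1cccc[c:1]1[C:9](=O)[N:2]=[N+:3]=[N-:8]>>CC(C)Cc1cccc[c:1]1[N:2]=[C:9]=O.[N:3]#[N:8]`.

Now go through it atom by atom. What happens at C1? On the left it is bonded to C9, and on the right it is bonded to N2. It stays in the ring, with the isobutyl group still on its neighbour, and only its outside partner has changed. C1-N2 is the new bond, and C1-C9 is lost.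

What happens along the azide chain? N2-N3 breaks, and N3 and N8 leave the molecule as dinitrogen, `[N:3]#[N:8]`. N3-N8 rises to a triple bond. N2 stays in the organic product, still bonded to C9, and C9 keeps its oxygen. C9-N2 rises to a double bond. That product, `CC(C)Cc1cccc[c:1]1[N:2]=[C:9]=O`, is an isocyanate: C1 bears N2, and N2 is joined to C9, which carries the oxygen. Neither product has a formal charge as drawn. One bond forms, two break and two change order, all in the same step, and the isobutyl group changes none of its own bonds.

Energies are electronic, at B3LYP-D3(BJ)/def2-SVP; the barrier is counted from the minimum at the reactant end of the path; each number in a solvent rests on single points at the gas-phase geometries and is set against the gas phase; 0.5 kcal/mol or less counts as about the same. The calculation gives this step a barrier of 37.4 kcal/mol in the gas phase. The saddle point lies on the path from the acyl azide to the isocyanate and dinitrogen. In the conductor-like model acetonitrile lowers the barrier by 2.5 kcal/mol and toluene lowers it by 1.4 kcal/mol. In SMD acetonitrile lowers the barrier by 2.1 kcal/mol and toluene lowers it by 1.0 kcal/mol. Which of the two continuum models is used, the conductor-like one or SMD, moves the barrier by no more than 0.5 kcal/mol for either solvent. By charge is meant the IAO charge. The labelled atoms are the ring carbon C1, the carbonyl carbon C9 and the three azide nitrogens N2, N3 and N8; at them C1-N2 forms, C1-C9 and N2-N3 break, C9-N2 rises to a double bond and N3-N8 rises to a triple bond. At the transition state the labelled atoms bear 0.40 e less charge, signs aside, than at the reactant end of the path. In every 100 steps computed alike whose labelled atoms bear over 0.10 e less charge, signs aside, at the transition state, acetonitrile in the conductor-like model lowers the barrier in 31, raises it in 34 and leaves it about the same in 35: this step belongs to the 31 with the lower barrier; in SMD acetonitrile lowers this step's barrier. With the geometries unchanged, a better level, ωB97M-V/def2-TZVP, gives this step a gas-phase barrier of 28.5 kcal/mol.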